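I start with the bonds that have to be made and broken in `C[CH2:4][OH:1].COC(C[C:8](C)=[O:7])OC>>C[CH:4]=[O:1].COC(C[C@H:8](C)[OH:7])OC`. H4-C8 forms. H1-O7 forms. H4-C4 breaks. O1-H1 breaks. That makes two bonds formed and two broken, and all four go to hydrogen. I take each molecule in turn. The left one, `C[CH2:4][OH:1]`, holds H4 on C4 and H1 on O1. The right one, `COC(C[C:8](C)=[O:7])OC`, has C8 doubly bonded to O7, with a methyl group on C8. A methylene carbon also stands on C8, and the carbon beyond it bears two methoxy groups. Those two methoxy groups stay as drawn on both sides. H4 goes across to C8. H1 goes across to O7. C4-O1 rises to a double bond. C8-O7 drops to a single bond. I read the two products off the right-hand side: `CC=O` and `COC(C[C@H](C)O)OC`. No ring appears in any of the four molecules, and no formal charge either.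

As drawn, from left to right, this step is an uncatalysed transfer of two hydrogens from an alcohol to a carbonyl group.

Now I fix the geometry. The saddle point and the minima on both sides were optimised at B3LYP-D3(BJ)/def2-SVP in the gas phase. Every other level here is a single point on those structures. Three things are open. How far does the barrier differ from level to level? Which way does each shift go? What height stands at each level? I need the convention before any energy: unless something else is named, an energy here is an electronic energy at B3LYP-D3(BJ)/def2-SVP in the gas phase and a barrier is counted from the separated molecules.

I take the shifts next, and I begin with the two levels that keep the name of the method and swap the basis set. Set against B3LYP-D3(BJ)/def2-SVP, B3LYP-D3(BJ)/6-31G(d)//B3LYP-D3(BJ)/def2-SVP raises the barrier, counted from the separated molecules, by 3.4 kcal/mol; both barriers are in electronic energy in the gas phase. Next comes the second basis set: set against B3LYP-D3(BJ)/def2-SVP, B3LYP-D3(BJ)/def2-TZVP//B3LYP-D3(BJ)/def2-SVP raises the barrier, counted from the separated molecules, by 5.2 kcal/mol; both barriers are in electronic energy in the gas phase. One level remains, and it changes both the method and the basis set. Set against B3LYP-D3(BJ)/def2-SVP, PBE0-D3(BJ)/def2-TZVP//B3LYP-D3(BJ)/def2-SVP raises the barrier, counted from the separated molecules, by 2.0 kcal/mol; both barriers are in electronic energy in the gas phase.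

With the shifts in hand, I turn to the heights, in the same order of levels. For this one saddle point, the barrier in electronic energy above the separated molecules in the gas phase, always with the saddle point and the minima on both sides as optimised at B3LYP-D3(BJ)/def2-SVP, comes to 21.6 kcal/mol at B3LYP-D3(BJ)/def2-SVP, 25.0 kcal/mol at B3LYP-D3(BJ)/6-31G(d), 26.8 kcal/mol at B3LYP-D3(BJ)/def2-TZVP and 23.6 kcal/mol at PBE0-D3(BJ)/def2-TZVP.

The two ends of the step are still open. What separates the two reactants from the two products? The geometry's own level gives a reaction energy of 0.6 kcal/mol at B3LYP-D3(BJ)/def2-SVP in the gas phase, in electronic energy, between the separate, relaxed molecules of the two sides. The first of the other basis sets brings a reaction energy of 1.5 kcal/mol at B3LYP-D3(BJ)/6-31G(d)//B3LYP-D3(BJ)/def2-SVP in the gas phase, in electronic energy, between the separate, relaxed molecules of the two sides. The second one brings a reaction energy of 2.4 kcal/mol at B3LYP-D3(BJ)/def2-TZVP//B3LYP-D3(BJ)/def2-SVP in the gas phase, in electronic energy, between the separate, relaxed molecules of the two sides. The remaining level brings a reaction energy of 2.4 kcal/mol at PBE0-D3(BJ)/def2-TZVP//B3LYP-D3(BJ)/def2-SVP in the gas phase, in electronic energy, between the separate, relaxed molecules of the two sides.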